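`CO[C+:2]([CH:6]=[CH2:5])[C:3](C(C)(C)C)=[CH2:8]`

Let us begin with the bonds that have to be made and broken, C5-C8 among them, in this reaction: `CO[C+:2]([CH:6]=[CH2:5])[C:3](C(C)(C)C)=[CH2:8]>>CO[C:2]1=[C:3](C(C)(C)C)[CH2:8][CH2:5][CH+:6]1`. The step drawn here, read from left to right, is a 4 pi electrocyclic ring closure of a pentadienyl cation.

Now look at the reactant in front of you. It is an open-chain cation, and its formal positive charge stands on C2. What does C2 carry? It carries a methoxy group through oxygen, and it is bonded to two further carbons, C6 and C3. C6 bears one hydrogen and is double-bonded to C5, a methylene end. C3 bears a tert-butyl group and is double-bonded to C8, the other methylene end. Read along the backbone and you get five carbons in a row: C5, C6, C2, C3, C8. C2 is the middle one, with C6 and C3 on either side of it.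

Which atoms have to meet? The two methylene ends, C5 and C8, and nothing else in the chain. The new bond C5-C8 closes a ring. What becomes of the two double bonds you started with? C5-C6 drops to a single bond, and C3-C8 drops to a single bond as well. No bond breaks outright in this step, and no group leaves: the methoxy group stays on C2 and the tert-butyl group stays on C3.

What is new in the product? You now have a ring of five carbons, with two adjacent methylene groups at C5 and C8. A double bond in the ring joins C2 and C3, and the formal positive charge stands on C6, which keeps its one hydrogen.

Electronic energies in the gas phase, barriers from the reactant at its lowest located minimum; both levels on geometries from B3LYP-D3(BJ)/def2-SVP. This step's barrier reads 13.1 kcal/mol at B3LYP-D3(BJ)/def2-SVP and 13.4 kcal/mol at B3LYP-D3(BJ)/def2-TZVP, a move by +0.3 kcal/mol. Among the 188 steps of its class computed alike the median move is 0.0 kcal/mol; between -0.8 kcal/mol and +0.4 kcal/mol lie eight of ten: this step lies inside that span. The class's median move, 0.0 kcal/mol, is small: what counts on a next step of this class computed alike is the allowance: the barrier at B3LYP-D3(BJ)/def2-SVP with the median added came within 0.8 kcal/mol of the barrier at B3LYP-D3(BJ)/def2-TZVP in eight of ten or more of these steps. For this step the sum is 13.1 kcal/mol and the barrier at B3LYP-D3(BJ)/def2-TZVP 13.4 kcal/mol: 0.3 kcal/mol apart, within the allowance; taken as it is, the barrier at B3LYP-D3(BJ)/def2-SVP misses that at B3LYP-D3(BJ)/def2-TZVP by 0.3 kcal/mol; this step is itself among the 188 steps counted.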